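I start with the drawing: `C[Si](C)(C)C[C:2]1=[CH:3][C:9](=O)[C@H:6]1F>>C[Si](C)(C)C/[C:2]([CH:3]=[C:9]=O)=[CH:6]\F`. The reactant has one ring, and that ring has four atoms. Fluorine sits on C6, the saturated ring carbon. C6 is bonded to C9, which carries the carbonyl oxygen. C2 carries the trimethylsilylmethyl group. C3 carries one hydrogen and shares the ring double bond with C2. Now I compare the two sides. C9-C6 breaks. C9-C3 rises to a double bond. C2-C6 rises to a double bond. C3-C2 drops to a single bond. As drawn, from left to right, this step is an electrocyclic ring opening of a cyclobutenone to a vinylketene.

Before any number, I take up a forecaster's reasoning from these structures. The forecaster reasoned that the fluorine on C6 would matter most. It thought the fluorine would rotate outward during the opening. It argued that the pull of fluorine would weaken the bond to C9. The forecaster expected both effects to bring the barrier below that of the unsubstituted ring. It judged the role of the silylmethyl group to be small.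

The forecaster reasoned that opening the ring would release energy. It thought that making a ketene from a conjugated enone carbonyl would largely offset that gain. It expected the move of fluorine onto an alkene carbon to push the balance uphill. It concluded that the step should be slightly endothermic.

Now I need a convention. Here it is: unless something else is named, an energy here is an electronic energy at ωB97M-V/def2-TZVP on geometries from B3LYP-D3(BJ)/def2-SVP in the gas phase, and a barrier is counted from the reactant at its lowest located minimum. The calculation finds a barrier in electronic energy above the reactant at its lowest located minimum at ωB97M-V/def2-TZVP//B3LYP-D3(BJ)/def2-SVP in the gas phase that comes to 25.3 kcal/mol. On the height of this saddle point, the blind forecast of 24.0 kcal/mol for the barrier in electronic energy above the reactant at its lowest located minimum at ωB97M-V/def2-TZVP//B3LYP-D3(BJ)/def2-SVP in the gas phase was 1.3 kcal/mol too low, which counts as a hit.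

I commit to that bare number and change the kind of energy, one step at a time. Zero-point energy comes in, and I have a barrier in electronic energy with zero-point energy above the reactant at its lowest located minimum at ωB97M-V/def2-TZVP//B3LYP-D3(BJ)/def2-SVP in the gas phase that comes to 23.5 kcal/mol. Thermal terms bring me to a barrier in enthalpy above the reactant at its lowest located minimum at ωB97M-V/def2-TZVP//B3LYP-D3(BJ)/def2-SVP in the gas phase that comes to 23.6 kcal/mol. Entropy enters the bookkeeping next, giving a barrier in free energy (harmonic, 1 atm) above the reactant at its lowest located minimum at ωB97M-V/def2-TZVP//B3LYP-D3(BJ)/def2-SVP in the gas phase that comes to 23.2 kcal/mol.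

The standard state of a free energy for a dissolved species is the reference concentration at which each species is counted. With that reference, I write down a barrier in free energy (harmonic, 1 M) above the reactant at its lowest located minimum at ωB97M-V/def2-TZVP//B3LYP-D3(BJ)/def2-SVP in the gas phase that comes to 23.2 kcal/mol. Treating the low modes separately at the original pressure, I reach a barrier in free energy (low modes after Grimme, 1 atm) above the reactant at its lowest located minimum at ωB97M-V/def2-TZVP//B3LYP-D3(BJ)/def2-SVP in the gas phase that comes to 23.3 kcal/mol. Both choices at once leave me with a barrier in free energy (low modes after Grimme, 1 M) above the reactant at its lowest located minimum at ωB97M-V/def2-TZVP//B3LYP-D3(BJ)/def2-SVP in the gas phase that comes to 23.3 kcal/mol.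

Next I keep the geometries and change the level. The barrier in electronic energy above the reactant at its lowest located minimum in the gas phase, always with the saddle point and the minima on both sides as optimised at B3LYP-D3(BJ)/def2-SVP, comes to 23.0 kcal/mol at B3LYP-D3(BJ)/def2-SVP, 25.1 kcal/mol at B3LYP/6-31G(d), 23.8 kcal/mol at B3LYP-D3(BJ)/6-31G(d), 24.5 kcal/mol at M06-2X/def2-TZVP and 25.3 kcal/mol at ωB97M-V/def2-TZVP. I take the shifts one at a time. Going from B3LYP-D3(BJ)/def2-SVP to B3LYP/6-31G(d)//B3LYP-D3(BJ)/def2-SVP, in electronic energy in the gas phase, raises the barrier, counted from the reactant at its lowest located minimum, by 2.1 kcal/mol. Going from B3LYP-D3(BJ)/def2-SVP to B3LYP-D3(BJ)/6-31G(d)//B3LYP-D3(BJ)/def2-SVP, in electronic energy in the gas phase, moves the barrier, counted from the reactant at its lowest located minimum, by 0.9 kcal/mol, which counts as about the same. Going from B3LYP-D3(BJ)/def2-SVP to M06-2X/def2-TZVP//B3LYP-D3(BJ)/def2-SVP, in electronic energy in the gas phase, raises the barrier, counted from the reactant at its lowest located minimum, by 1.5 kcal/mol.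

That settles the climb. Where does the step lead? The path ends at a reaction energy of 2.7 kcal/mol in electronic energy between the minima at the two ends of the path at ωB97M-V/def2-TZVP//B3LYP-D3(BJ)/def2-SVP in the gas phase. I also find a reaction energy of 1.6 kcal/mol in electronic energy between the minima at the two ends of the path at B3LYP-D3(BJ)/def2-SVP in the gas phase. I then get a reaction energy of 1.3 kcal/mol in electronic energy between the separate, relaxed molecules of the two sides at ωB97M-V/def2-TZVP//B3LYP-D3(BJ)/def2-SVP in the gas phase. The blind forecast of 5.0 kcal/mol for the reaction energy in electronic energy between the separate, relaxed molecules of the two sides at ωB97M-V/def2-TZVP//B3LYP-D3(BJ)/def2-SVP in the gas phase was 3.7 kcal/mol too high.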